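The drawing `Clc1ccccc1[C:4]#[N+:5][O-:3].FC(F)(F)[C:6]#[C:8]C(F)(F)F>>FC(F)(F)[c:6]1[c:4](-c2ccccc2Cl)[n:5][o:3][c:8]1C(F)(F)F` places the substituents directly on the reacting atoms. A phenyl ring sits on C4, with chlorine on the ring carbon next to its point of attachment. C4 is bonded to N5, which bears a formal positive charge, and N5 is bonded to O3, which bears a formal negative charge. In the other partner, C6 and C8 each carry a trifluoromethyl group, and the two ends of this alkyne are drawn alike.

The step drawn here, read from left to right, is a 1,3-dipolar cycloaddition of a nitrile oxide to an alkyne.

Two bonds form, C4-C6 and O3-C8, and a five-membered ring closes in `FC(F)(F)c1onc(-c2ccccc2Cl)c1C(F)(F)F`. The saddle point and the minima on both sides were optimised at B3LYP-D3(BJ)/def2-SVP in the gas phase, and at that saddle point the reacting atoms form a ring of five atoms. Every other level discussed here is a single point on those structures. How high does the saddle point lie, and what number does each level assign to it?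

To begin with the convention, unless something else is named, an energy here is an electronic energy at B3LYP-D3(BJ)/def2-SVP in the gas phase and a barrier is counted from the separated molecules. The level of the geometry yields a 4.4 kcal/mol barrier above the separated molecules, in electronic energy at B3LYP-D3(BJ)/def2-SVP in the gas phase. A single point on the same structures yields an 11.5 kcal/mol barrier above the separated molecules, in electronic energy at B3LYP/6-31G(d)//B3LYP-D3(BJ)/def2-SVP in the gas phase. The remaining single point comes to a 9.5 kcal/mol barrier above the separated molecules, in electronic energy at ωB97X-D/6-311+G(d,p)//B3LYP-D3(BJ)/def2-SVP in the gas phase.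

What, then, separates the two ends of the path? The level of the geometry assigns a -83.3 kcal/mol reaction energy between the separate, relaxed molecules of the two sides, in electronic energy at B3LYP-D3(BJ)/def2-SVP in the gas phase. The single points, taken in the same order, assign a -77.8 kcal/mol reaction energy between the separate, relaxed molecules of the two sides, in electronic energy at B3LYP/6-31G(d)//B3LYP-D3(BJ)/def2-SVP in the gas phase. The last entry is a -84.3 kcal/mol reaction energy between the separate, relaxed molecules of the two sides, in electronic energy at ωB97X-D/6-311+G(d,p)//B3LYP-D3(BJ)/def2-SVP in the gas phase.

How large is the shift in the barrier, measured against the level at which the structures were optimised? Going from B3LYP-D3(BJ)/def2-SVP to B3LYP/6-31G(d)//B3LYP-D3(BJ)/def2-SVP, in electronic energy in the gas phase, raises the barrier, counted from the separated molecules, by 7.1 kcal/mol. Next in the same order, going from B3LYP-D3(BJ)/def2-SVP to ωB97X-D/6-311+G(d,p)//B3LYP-D3(BJ)/def2-SVP, in electronic energy in the gas phase, raises the barrier, counted from the separated molecules, by 5.1 kcal/mol.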